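The forecaster could see two drawn reactants, two drawn products and the list of bonds that change; it could see no energy, no length and no bond order. The reactants are `[H]/[N:6]=[CH:2]/C[CH2:8]C` and `C[C-:1]=[NH2+:9]`, the products `[H]/[N:9]=[CH:1]\C` and `C[CH:8]1C[CH:2]1[NH2:6]`.

What do the drawings alone say? Three bonds form: C1-H8, C2-C8 and N6-H9. Two bonds break: C8-H8 and H9-N9. H9 is bonded to N9 in the reactant and to N6 in the product. H8 is bonded to C8 in the reactant and to C1 in the product. The new bond C2-C8 closes a ring of three carbon atoms in the product that bears the amino group.

How high did the forecaster think the barrier would be? The forecaster reasoned that an unactivated bond between carbon and hydrogen has to break, that a small ring has to form, and that five bonds change within one ordered cyclic arrangement. It thought the carbon that takes up H8 would abstract hydrogen poorly. It expected attraction between the two reactants to take something off the barrier.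

What did it expect for the two lengths? The forecaster pictured H9 as moving between the two nitrogen atoms and expected it to be largely transferred at the transition state, so that N6-H9 should stand near its final length. The ring closure was expected to be the less advanced change. The forecaster reasoned that C2 and C8 stand in a one-three relation in the reactant, and it expected a distance between the reactant's and the product's values, on the reactant's side.

Where did it place the transition state? The forecaster argued that the closure between the heavy atoms would be slight while the proton transfer would be advanced, and it guessed central.

The energies are electronic energies at B3LYP-D3/TZVP in the gas phase, each side as the set optimised it, each molecule on its own: the energies and the saddle point come from the RGD1 data set, which assigned the saddle point to this reaction with a trained classifier and reports no path followed from it at a DFT level. Ours are the bond orders (Wiberg, IAO basis) and the IAO charges, at B3LYP-D3(BJ)/def2-SVP on the set's geometries.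

What does the saddle point look like? The reacting atoms form a ring of seven atoms. Between the two nitrogen atoms the optimised structure has an N6-H9 distance of 1.09 Å at the transition state and an H9-N9 distance of 1.64 Å. The forecast of 1.10 Å for N6-H9 was 0.01 Å too long, which counts as a hit.

How close are the two carbon atoms of the new ring bond? The geometry shows a C2-C8 distance of 2.36 Å. On that distance, the forecast of 2.20 Å for C2-C8 was 0.16 Å too short.

Where does H8 stand between its two carbon atoms? The structure has a C8-H8 distance of 1.41 Å and a C1-H8 distance of 1.43 Å.

How far has each bond come? For the proton: N6-H9 has made 73% of its change in bond order, and H9-N9 has made 75% of its change in bond order. For the other hydrogen, C8-H8 has made 52% of its change in bond order, and C1-H8 has made 51% of its change in bond order. For the ring bond, C2-C8 has made 20% of its change in bond order. Across the five, the several forming and breaking bonds have made 54% of their change in bond order on average, and the calculation assigns a synchronicity of 0.82 at the transition state. As to the place of the saddle point, the blind forecast that the transition state would be central holds: the transition state is central.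

What are the energies? The step has a reaction energy of -17.9 kcal/mol. The way back meets a reverse barrier of 48.0 kcal/mol above the separate products. In the forward direction the calculation gives a 30.1 kcal/mol barrier above the separate reactants. The blind forecast of 36.0 kcal/mol for the barrier was 5.9 kcal/mol too high. A second calculation, at the more reliable ωB97M-V/def2-TZVP//B3LYP-D3(BJ)/def2-SVP and with each molecule at its lowest located minimum, gives this step a forward barrier of 38.2 kcal/mol and a reaction energy of -22.4 kcal/mol.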